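Here is today's step, and I want you to read it as the forecaster did, from the structures alone: `c1[c:4]([cH:3][c:8](O)c(CNc2ccc(cc2)C2CCCCC2)c1)OC.[CH3:6]>>c1(ccc(C2CCCCC2)cc1)NCC1[C:8](O)[C@@H:3]([C:4](OC)=CC=1)[CH3:6]`. The forecaster thought that the new C3-C6 bond would turn C3 into a tetrahedral centre. What happens here is an addition of a small carbon radical to a carbon of a six-membered aromatic ring. It reasoned that the adduct would be a cyclohexadienyl radical with spin shared among C8, C4 and the ring carbon para to C3.

What would that trade cost you? The forecaster reasoned that the step would give up the aromatic ring and gain a carbon-carbon sigma bond. It expected a moderate release of energy from that trade. It judged that the transition state would be early. The ring should only begin to pucker at C3, and the methyl group should be only slightly pyramidalised. A forming bond that stays long would belong to that image.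

And the substituents? The forecaster thought they would pull in two directions. Oxygen lone pairs on C4 and C8 should stabilise the neighbouring radical centres and lower the barrier slightly. It reasoned that the methyl radical would be nearly neutral in polarity and would bring the ring no polar assistance. The oxygen-bearing neighbours of C3 should also add mild lone-pair repulsion. The forecaster concluded that these effects would nearly cancel and that the barrier would sit close to that of simple arenes. It argued that a purely electronic energy should come out somewhat under a typical activation energy.

Now to the calculation. OrbMol v2 (a neural network potential) gave geometries and energies. For all that comes next, values are gas-phase electronic energy, counted from the separated molecules.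

Start with the ring around C3. As drawn, the product joins C3 to C4 and to C8 by single bonds, and C3 carries the methyl carbon C6. How long are those ring bonds in the three pictures? For the bond to C8 you read C8-C3 at 1.38 Å at the path's reactant end, C8-C3 at 1.41 Å in the transition state and C8-C3 at 1.50 Å at the path's end. For the bond to C4 you read C4-C3 at 1.39 Å at the path's start, C4-C3 at 1.42 Å at the transition state and C4-C3 at 1.50 Å at the end of the path.

Now the bond that forms. What length does it have at the transition state? The calculation places C3-C6 at 2.18 Å at the saddle. The guess of 2.27 Å for C3-C6 is 0.09 Å longer than the calculated value. Set beside it C3-C6 at 1.55 Å at the path's end.

What about the energy of the two sides? You get a reaction energy of -18.5 kcal/mol between the separate, relaxed molecules of the two sides. And how high is the climb? This step has a barrier of 7.5 kcal/mol. The blind guess of 8.0 kcal/mol for the barrier lies 0.5 kcal/mol over the calculated value. A single initial conformer lies behind the barrier. The potential approximates ωB97M-V with def2-TZVPD. To agree with DFT on steps of this kind, the energy of the separated reactants was raised by four tenths of a kcal/mol.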